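Read as drawn, `CO/[CH:1]=[CH:9]/[CH2:5][B:7](OC)OC` carries a methoxy group on C1, at one end of the double bond between C1 and C9. The other end of that double bond, C9, is joined to the methylene carbon C5, and C5 carries the boron atom B7, which bears two methoxy groups. The second reactant, `[CH2:4]=[O:6]`, is formaldehyde: C4 bears two hydrogens and is doubly bonded to O6. The step is `CO/[CH:1]=[CH:9]/[CH2:5][B:7](OC)OC.[CH2:4]=[O:6]>>CO[C@@H:1]([CH:9]=[CH2:5])[CH2:4][O:6][B:7](OC)OC`. Two bonds form, C1-C4 and B7-O6, and C5-B7 breaks. C9-C5 rises to a double bond, C1-C9 drops to a single bond, and O6-C4 drops to a single bond. At the transition state the reacting atoms form a ring of six atoms. Both paths change the same bonds, and they go by the shape of that ring: boat on one path, chair on the other. The boat path ends in `[CH2:5]=[CH:9][C@@H:1]([CH2:4][O:6][B:7](OC)OC)OC` and the chair path in `[CH2:5]=[CH:9][C@H:1]([CH2:4][O:6][B:7](OC)OC)OC`, two structures that are mirror images; the hand drawn is arbitrary, since each path gives both enantiomers.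

From these structures the forecaster reasoned that the chair could stagger all of its bonds. The forecaster expected that the boat would eclipse the C1-C9 and B7-O6 units and bring the hydrogens on C5 and C4 close together. The methoxy group on C1 would also be pushed toward the boron end of the boat. The forecaster judged that nothing in the structures would give the boat a compensating advantage. The forecaster expected that the chair path would have the lower barrier. The forecaster reasoned that the gap would be that between staggered and eclipsed arrangements plus a penalty from the methoxy group.

Barriers are counted from the separated molecules; unless something else is named they are given in electronic energy, in the gas phase, at ωB97M-V/def2-TZVP//B3LYP-D3(BJ)/def2-SVP. Now the two barriers. The blind forecast that the chair path would have the lower barrier holds: the barrier in electronic energy above the separated molecules at ωB97M-V/def2-TZVP//B3LYP-D3(BJ)/def2-SVP in the gas phase on the boat path, 11.7 kcal/mol, is higher than that on the chair path, 4.0 kcal/mol. The blind forecast of 5.0 kcal/mol for the gap by which the chair path would lie below the other, both barriers taken in electronic energy above the separated molecules at ωB97M-V/def2-TZVP//B3LYP-D3(BJ)/def2-SVP in the gas phase, came out 2.7 kcal/mol too small.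

The transition states themselves come next. Bond orders are Wiberg bond orders in the IAO basis, at B3LYP-D3(BJ)/def2-SVP. Going round the boat ring, C1-C4 stands at 38% of its change in bond order at the boat transition state, B7-O6 stands at 67% of its change in bond order, and C5-B7 stands at 36% of its change in bond order. On average the three forming and breaking bonds stand at 47% of their change in bond order, and the same structure has a synchronicity of 0.79 at the boat transition state. Setting B7-O6 beside its neighbours in this ring, at the boat transition state, B7-O6 is further along than C1-C4, and at the boat transition state, C5-B7 is less advanced than B7-O6. Along the path, the boat transition state is central.

The chair ring has the same three bonds to examine. C1-C4 stands at 31% of its change in bond order at the chair transition state, B7-O6 stands at 59% of its change in bond order, and C5-B7 stands at 28% of its change in bond order. On average the three forming and breaking bonds stand at 39% of their change in bond order, and this structure has a synchronicity of 0.75 at the chair transition state. Within this ring, at the chair transition state, C1-C4 is less advanced than B7-O6, and at the chair transition state, B7-O6 is further along than C5-B7. Along this path, the chair transition state is early.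

With both structures described, the paths can be compared. The chair path is favoured over the boat path, of the paths computed, and the barrier in electronic energy above the separated molecules at ωB97M-V/def2-TZVP//B3LYP-D3(BJ)/def2-SVP in the gas phase of the chair path lies 7.7 kcal/mol below that of the boat path.

The two rings can also be laid side by side, one bond at a time. For the carbon-carbon bond that forms, the share of its change in bond order that C1-C4 has made at the boat transition state, 38%, is larger than that at the chair transition state, 31%. For the boron-oxygen bond, the share of its change in bond order that B7-O6 has made at the boat transition state, 67%, is larger than that at the chair transition state, 59%. On the bond that breaks, the share of its change in bond order that C5-B7 has made at the chair transition state, 28%, is smaller than that at the boat transition state, 36%. Over all three, the mean share of their change in bond order that the three forming and breaking bonds have made at the chair transition state, 39%, is smaller than that at the boat transition state, 47%. As for the balance among the bonds, the synchronicity at the boat transition state, 0.79, and that at the chair transition state, 0.75, are about the same. Turning to the products, the reaction energy in electronic energy between the separate, relaxed molecules of the two sides at ωB97M-V/def2-TZVP//B3LYP-D3(BJ)/def2-SVP in the gas phase on the boat path, -45.9 kcal/mol, and that on the chair path, -45.8 kcal/mol, are about the same. The small gap between them can only come from the conformers computed. For the same two transition states, the barrier in electronic energy above the separated molecules at B3LYP-D3(BJ)/def2-SVP in the gas phase on the boat path, 5.0 kcal/mol, is higher than that on the chair path, -2.2 kcal/mol.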